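As drawn, the reacting atoms of `N[C:4](C/[CH:7]=[CH:1]\O)=[O:3]>>N[C@:4]12C[C@H:7]1[C@@H:1](O)[O:3]2` carry an amino group on the carbonyl carbon C4 and a hydroxyl group on the alkene carbon C1, and a methylene group stands next to C4 and to C7. A class here gathers steps in which the same bonds change; in this step a carbon-carbon bond forms, a carbon-oxygen bond forms, a carbon-carbon double bond becomes a single bond and a carbon-oxygen double bond becomes a single bond; its fellow members are steps that start from one molecule, from a public data set, recomputed here. The sorting looks at the changing bonds and at which of them share an atom, at nothing beyond in the molecule; the members hold up to 9 non-hydrogen atoms. The reactant is one open-chain molecule, a primary amide with an enol at the end of its four-carbon chain. C7 and C1 each carry one hydrogen, and across C1-C7 the hydroxyl group is drawn cis to the methylene group. The methylene group alone separates C4 from C7, and O3 is the carbonyl oxygen on C4. C4-C7 forms, and C1-O3 forms. C1-C7 drops to a single bond, and C4-O3 drops to a single bond. The product is a fused bicycle with two new rings sharing C4-C7: a three-membered carbocycle closed through the methylene group, and a four-membered ring of C4, C7, C1 and O3. C4 now bears the amino group, O3, C7 and the methylene group; C1 bears the hydroxyl group, one hydrogen, O3 and C7; O3 is a ring ether oxygen between C4 and C1; and C7 bears one hydrogen beside its bonds to C4, C1 and the methylene group. Both barriers are electronic energies in the gas phase, counted from the minimum at the reactant end of the path, on geometries from B3LYP-D3(BJ)/def2-SVP. This step's barrier is 72.2 kcal/mol at B3LYP/def2-SVP and 72.4 kcal/mol at B3LYP-D3(BJ)/def2-SVP: it moves by +0.2 kcal/mol. Eight of ten of the 118 steps of its class computed alike show a move between -0.9 kcal/mol and +0.4 kcal/mol, with a median of -0.4 kcal/mol: this step lies inside that span. In the median the class hardly moves, by -0.4 kcal/mol: what matters is the allowance; for a next step of this class computed alike, add the class's median to its barrier at B3LYP/def2-SVP and allow 0.8 kcal/mol either way for the barrier at B3LYP-D3(BJ)/def2-SVP: in the class itself that held for eight of ten or more of the steps. On this step itself the barrier at B3LYP/def2-SVP lies 0.2 kcal/mol from the one at B3LYP-D3(BJ)/def2-SVP; the median added brings it to 71.8 kcal/mol, 0.6 kcal/mol away: within the allowance; on this step the median added makes the miss larger, not smaller. The 118 steps counted include this step.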